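I write both down, the first reaction and then the second: `N[C:7](O)=[O:4].N[CH2:12]N>>N[C:7](O)([OH:4])[CH:12](N)N` and `C[C:9](N)=[O:8].C/[N:1]=[N:10]/N>>C[N:1]1[O:8][C:9](C)(N)[N:10]1N`. How do the free-energy barriers of these two stand to each other, carbamic acid taking a carbon-hydrogen bond of methanediamine across its carbonyl group and acetamide joining its carbonyl group to the nitrogen-nitrogen double bond of its partner to close a ring?

I take the first reaction. One partner is carbamic acid. Its central carbon, C7, carries an amino group, a hydroxyl group and a double bond to O4. The other partner is methanediamine. Its central carbon, C12, sits between amino groups and carries its hydrogens, H12 among them.

Now I follow the atoms. C12-H12 breaks. H12 lands on O4, and H12-O4 forms. C12-C7 forms, and that new bond joins the central carbons. C7-O4 drops to a single bond. That makes four bond changes in this drawing: two bonds form, one breaks, one drops in order.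

I count neighbours. C7 goes from three to four. O4 goes from one to two. C12 stays at four: it trades H12 for C7 and keeps its amino groups and its remaining hydrogen.

The product is an open chain, with no ring in the drawing. C7 now bears the amino group, the old hydroxyl group, a new hydroxyl group made of O4 and the former H12, and C12. What is new at the end is a carbon-carbon bond and that hydroxyl group. The optimised transition state has the reacting atoms C7, O4, H12 and C12 in a ring of four atoms.

I turn to the second reaction. One partner is acetamide. C9 carries a methyl group, an amino group and a double bond to O8. The other partner is a chain of three nitrogens: a methyl group on N1, a double bond from N1 to N10, and an amino group on N10.

Now the atoms here. N10-C9 forms. N1-O8 forms. C9-O8 drops to a single bond, and N10-N1 drops to a single bond as well. Two bonds form, none breaks, and two drop in order. No hydrogen changes its place in this drawing. C9 goes from three neighbours to four, O8 from one to two, N1 and N10 from two to three.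

The product holds a ring of four atoms, in the order C9, O8, N1, N10. The methyl group and the amino group of acetamide stay on C9, the methyl group stays on N1, and the amino group stays on N10. At the transition state the reacting atoms are these same four, again in a ring of four atoms.

I note where the hydrogens sit. In the first reaction they sit on the amino groups, on the hydroxyl group and on the central carbon of methanediamine. In the second reaction they sit on the methyl groups and the amino groups.

Now I lay the drawings side by side. Each reaction starts at a carbonyl carbon that gains a new bond. Each carbonyl oxygen ends with a single bond to that carbon and a new neighbour: hydrogen in the first reaction, nitrogen in the second. The new bond at the carbonyl carbon goes to carbon in the first reaction and to nitrogen in the second. The first ends as an open chain, the second as a ring. The partners carry different groups, and much else differs in the drawings.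

Carbamic acid with methanediamine, acetamide with its nitrogen chain: one or more of the bonds that form or break in the first reaction end at a hydrogen atom, in the second reaction none does; both start from two molecules and end as one; the two are paired because their electronic barriers lie within 5.0 kcal/mol, their heavy atoms within three, they share no molecule and are not of one class.

All barriers here stand at ωB97M-V/def2-TZVP on geometries from B3LYP-D3(BJ)/def2-SVP in the gas phase; each barrier is counted from the separated molecules. A frequency calculation at B3LYP-D3(BJ)/def2-SVP gives the zero-point and thermal terms; the temperature is 298.15 K.

From electronic energy to free energy, the first reaction's barrier in kcal/mol reads 84.8 (electronic energy), 82.5 (zero-point energy added), 81.9 (enthalpy), 93.9 (free energy, harmonic, 1 atm), 92.4 (free energy, low modes after Grimme, 1 M).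

The second reaction's barrier in kcal/mol: electronic energy 84.7; with zero-point energy 85.5; enthalpy 84.5; free energy (harmonic, 1 atm) 99.0; free energy (low modes after Grimme, 1 M) 96.8.

At 298.15 K a move of the standard state from 1 atm to 1 M takes 1.9 kcal/mol (RT ln 24.46) off both free-energy barriers: two molecules become one saddle point in each reaction. What is left of the last step once the standard state is set aside, +0.4 in the first reaction and -0.3 kcal/mol in the second, is the low modes' treatment after Grimme.

The two barriers, within 1.0 kcal/mol of each other in electronic energy, lie 4.4 kcal/mol apart in free energy (low modes after Grimme, 1 M), the second reaction's the higher.

Zero-point energy gives -3.1, the step to enthalpy +0.4, the step to free energy -2.5 and the last step +0.7 kcal/mol to the first reaction's barrier less the second's: in sum -4.5 kcal/mol, from +0.1 kcal/mol in electronic energy to -4.4 kcal/mol in free energy (low modes after Grimme, 1 M); a plus raises the first reaction's barrier against the second's.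

No other step moves the gap as far as zero-point energy does; that step leads in 57 of every 100 pairs of this kind (a hydrogen at the changing bonds in one reaction alone; both from two molecules to one) chosen as this one is, computed alike, in which one step leads at all; what zero-point energy gives, the last step takes back in part.

Adding zero-point energy moves the first reaction's barrier by -2.3 and the second reaction's by +0.8 kcal/mol: the first reaction's step is the lower.

C12-H12, the bond that breaks, sits on the central carbon of methanediamine between its amino groups.

The drawings show nine bonds to hydrogen at the start of the first reaction and ten at the start of the second.

Above 2,500 cm-1 the first reaction has nine modes in the two separate molecules and eight at the saddle point, the second ten and ten; in both the first count equals the number of bonds to hydrogen atoms; C12-H12, the one bond to hydrogen that breaks in the first reaction, stands beside one such mode that is missing at its saddle point; the second reaction has no bond to hydrogen that breaks and keeps every such mode.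

The modes above 2,500 cm-1 move the first reaction's barrier by -5.0 and the second's by -0.3 kcal/mol: the first reaction's part is the lower; all other modes together move the first's by +2.7 and the second's by +1.1 kcal/mol.

In this pair, as in 67 of 100 of its kind, the lower zero-point step is that of the reaction with a hydrogen among the atoms whose bonds form or break; here every pair of the kind is counted, whichever step leads, and only the two zero-point steps are compared.

Stretches of bonds to hydrogen make up the modes above 2,500 cm-1; the first reaction's saddle point has one such stretch fewer than the two separate molecules, that of the bond to hydrogen that breaks, and that stretch's zero-point energy comes off the barrier; the modes above 2,500 cm-1 put 4.7 kcal/mol between the two zero-point steps, and all other modes together close 1.6 kcal/mol of that gap again.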